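Question: which bonds change in the step `C1CC1[NH2+:9][BH3-:6].C1CC([N:7]=[CH2:2])C1>>C1CC1[NH:9][BH2:6].C1CC([NH:7][CH3:2])C1`, and what barrier does the calculation give for it?

The step drawn here, read from left to right, is a transfer of two hydrogens from an amine borane to an imine.

H9-N7 and H6-C2 form, while H9-N9 and B6-H6 break. In the same step C2-N7 drops to a single bond. The amine borane `[BH3-:6][NH2+:9]C1CC1` has a three-membered carbon ring on N9. N9 also carries two hydrogens, one of them H9, and a formal positive charge. Its neighbour B6 carries three hydrogens, one of them H6, and a formal negative charge. The imine `[CH2:2]=[N:7]C1CCC1` has N7 bonded to a carbon of a four-membered ring and doubly bonded to C2, a methylene end. H9 passes from N9 to N7, and H6 passes from B6 to C2. In the product `[BH2:6][NH:9]C1CC1`, N9 has one hydrogen and B6 has two, and neither atom bears a formal charge as drawn. In the product `[CH3:2][NH:7]C1CCC1`, N7 is a secondary amine nitrogen bearing the former H9, and C2 is a methyl group.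

As its zero a barrier has the separated molecules; nothing was optimised in a solvent model: the gas-phase geometries are kept, and the energy in such a model is computed on them as they are; the barriers told here are electronic energies, all at B3LYP-D3(BJ)/def2-SVP. In the gas phase this step's barrier is 4.5 kcal/mol; in a conductor-like polarizable continuum model of toluene it is 8.2 kcal/mol, and the shift is +3.7 kcal/mol. Across the 117 steps counted in this class, the median of the shifts is +5.2 kcal/mol, and +3.7 kcal/mol to +6.1 kcal/mol is the span of eight in ten; this step is one of the counted; it lies at the lower edge of that span. For a further step that belongs to this class, the barrier in the conductor-like model of toluene is estimated as the one in the gas phase plus 5.2 kcal/mol; the margin that goes with the estimate is 1.5 kcal/mol, the span's greatest distance from the median; the margin is on the shift alone, not on how true the continuum model is. Worked through for this step, 4.5 kcal/mol plus 5.2 kcal/mol equals 9.7 kcal/mol, while the conductor-like model of toluene gives 8.2 kcal/mol; the gap, 1.5 kcal/mol, lies inside the margin; with nothing added the gap would be 3.7 kcal/mol. This step's gas-phase barrier is better taken from ωB97M-V/def2-TZVP, which on the same geometries gives 12.5 kcal/mol.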